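Student: The same ring can fall apart by an endo and by an exo route, so what sets the two apart, and which barrier does the calculation put where?

Start with the drawing. The reactant `O=[S@@:5]1[CH2:7][C:2](F)=[CH:4][CH2:1][O:3]1` is a six-membered ring in which S5 is joined to the methylene carbon C7 on one side and to the ring oxygen O3 on the other. S5 also carries an oxygen outside the ring. C7 is attached to C2, the carbon that bears the fluorine, and C2 is drawn with a double bond to C4. C4 is attached to the methylene carbon C1, and C1 is attached to O3.

The whole change is `O=[S@@:5]1[CH2:7][C:2](F)=[CH:4][CH2:1][O:3]1>>O=[S:5]=[O:3].F[C:2](=[CH2:7])[CH:4]=[CH2:1]`. Two bonds break: C7-S5 breaks and C1-O3 breaks. C7-C2 rises to a double bond, C4-C1 rises to a double bond, O3-S5 rises to a double bond, and C2-C4 drops to a single bond. Out come `O=S=O` and `C=CC(=C)F`. The reacting atoms form a ring of six atoms at the transition state. The rival route starts from `O=[S@:5]1[CH2:7][C:2](F)=[CH:4][CH2:1][O:3]1`, has the very same list of bonds and the same products, and goes by the name exo; the one above goes by the name endo. The two starting rings are drawn as mirror images, but the hand is arbitrary: either enantiomer can take either route.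

What would one say from the structures alone? The forecaster reasoned that the two starting rings are mirror images with a common minimum, so that the comparison would come down to the two transition states. It reasoned that the oxygen outside the ring would mix with the ends of the emerging diene in the endo shape and would stabilise it. The exo shape was expected to lack that mixing and to suffer some repulsion between that oxygen and the lone pairs of O3. The fluorine on C2 was thought to tell the two shapes apart hardly at all. The forecaster expected that the endo path would have the lower barrier, with a gap that should be small.

Before any energy, the convention: energies are given in electronic energy at ωB97M-V/def2-TZVP//B3LYP-D3(BJ)/def2-SVP in the gas phase, unless something else is named, and a barrier is counted from the reactant at its lowest located minimum. On the order of the two barriers, the blind forecast that the endo path would have the lower barrier holds: the barrier in electronic energy above the reactant at its lowest located minimum at ωB97M-V/def2-TZVP//B3LYP-D3(BJ)/def2-SVP in the gas phase on the exo path, 24.7 kcal/mol, is higher than that on the endo path, 23.5 kcal/mol. The blind forecast of 1.5 kcal/mol for the gap by which the endo path would lie below the other, both barriers taken in electronic energy above the reactant at its lowest located minimum at ωB97M-V/def2-TZVP//B3LYP-D3(BJ)/def2-SVP in the gas phase, came out 0.3 kcal/mol too large, which counts as a hit.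

Now follow each route to its saddle point. The optimised endo structure has C7-S5 at 2.26 Å and C1-O3 at 1.96 Å at the endo transition state. Its exo counterpart shows C7-S5 at 2.31 Å and C1-O3 at 1.95 Å at the exo transition state. As for the place along the path, the transition state is central in both paths.

The verdict comes next: the endo path is favoured over the exo path, of the paths computed, and the barrier in electronic energy above the reactant at its lowest located minimum at ωB97M-V/def2-TZVP//B3LYP-D3(BJ)/def2-SVP in the gas phase of the endo path lies 1.2 kcal/mol below that of the exo path. The levels tried do not all name the same winner, and the verdict belongs to the level named beside it.

Which features distinguish the saddle points? One word on terms: by bond order is meant the Wiberg bond order in the IAO basis, by charge the IAO charge, at B3LYP-D3(BJ)/def2-SVP. Across the fork, the two paths are about the same in the C1-O3 distance, the charge on C7, the charge on C1 and the charge on S5, all at the transition state. On the sulfur side of the ring, C7-S5 at the exo transition state, 2.31 Å, is longer than that bond at the endo transition state, 2.26 Å. The ring oxygen appears as O3 with a charge of -0.69 e at the endo transition state, and as O3 with a charge of -0.67 e at the exo transition state.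

And the products? For the energy of the whole change, the reaction energy in electronic energy between the separate, relaxed molecules of the two sides at ωB97M-V/def2-TZVP//B3LYP-D3(BJ)/def2-SVP in the gas phase on the exo path, 7.6 kcal/mol, and that on the endo path, 7.6 kcal/mol, are about the same.

How does the comparison look at the level of the geometries themselves? There the barrier in electronic energy above the reactant at its lowest located minimum at B3LYP-D3(BJ)/def2-SVP in the gas phase on the exo path, 19.4 kcal/mol, and that on the endo path, 19.7 kcal/mol, are about the same.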